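`CC[C@:8]1(c2c(F)c(F)c(F)c(F)c2F)[CH2:1][C:3](=O)[O:9]1`

This case turns on what stands around one small ring. The lactone as drawn has a ring of four members. C8 carries an ethyl group and a pentafluorophenyl group, and within the ring it is bonded to the methylene carbon C1 and to the ring oxygen O9. C8 therefore holds no hydrogen. C1 bears two hydrogens and links C8 to the carbonyl carbon C3. C3 holds the carbonyl oxygen outside the ring and closes the ring through O9. The aryl ring on C8 bears five fluorine atoms.

The step as drawn is `CC[C@:8]1(c2c(F)c(F)c(F)c(F)c2F)[CH2:1][C:3](=O)[O:9]1>>CC[C:8](c1c(F)c(F)c(F)c(F)c1F)=[CH2:1].O=[C:3]=[O:9]`.

The step drawn here, read from left to right, is a loss of carbon dioxide from a beta-lactone ([2+2] cycloreversion to an alkene).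

Comparing the two sides of the arrow, two bonds break: C1-C3 and C8-O9. C1-C8 rises to a double bond in the alkene, which keeps the ethyl and pentafluorophenyl groups on C8. O9-C3 rises to a double bond in carbon dioxide, which holds C3, O9 and the former carbonyl oxygen.

The forecaster reasoned that C8-O9 would be the weaker link because of the fully substituted, aryl-bearing carbon C8. Stretching that bond should place positive character on C8, and the oxygen and the carbonyl carbon should take on carboxylate-like character. The forecaster thought that the pentafluorophenyl group would blunt the cationic stabilisation of an ordinary aryl group, but it judged C8 the better place for charge to build compared with C1. The forecaster concluded that C1-C3 would lag and would break only once the carbon dioxide fragment had begun to linearize. The forecaster pictured one concerted, asynchronous stage through a single transition state. A strongly downhill reaction should pull that transition state toward the middle of the path. With the leading bond largely broken and the second only beginning to lengthen, the transition state was expected to be central. The forecaster expected the aryl-bearing tertiary carbon C8 to reduce the barrier.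

The path itself can now be followed from the lactone onward. The level is B3LYP-D3(BJ)/def2-SVP in the gas phase and the energies are given in electronic energy, unless something else is named; a barrier is counted from the minimum at the reactant end of the path. Bond orders are Wiberg bond orders in the IAO basis.

The ring bonds C1-C3 and C8-O9 are the two to watch along the path. Their lengths and bond orders, and the energy beside them, are the things to read at a point near the start of the stretch. 2% into the stretch of the path in which the bonds change, the electronic energy at B3LYP-D3(BJ)/def2-SVP in the gas phase stands at 7.2 kcal/mol above the minimum at the reactant end of the path; C1-C3 is 1.51 Å long (bond order 0.94), C8-O9 is 1.66 Å long (0.78).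

Attention then moves to the pace of each bond across the stretch. Do the two ring bonds change together or one after the other? C8-O9 reaches half of its change at 37% of the stretch of the path in which the bonds change, and C1-C3 reaches half of its change at 64% of that stretch. The blind forecast that C8-O9 would change before C1-C3 along the path holds: along the path C1-C3 lags behind C8-O9. As to the shape of the path, the forecast that the path would run in one stage holds: along the path the bonds change in one stage.

Where does the transition state lie? The transition state comes at 55% of the stretch of the path in which the bonds change. At the transition state, C8-O9 is further along than C1-C3. The same two ring bonds are again the place to look in the molecule at this saddle point. 55% into the stretch of the path in which the bonds change, the electronic energy at B3LYP-D3(BJ)/def2-SVP in the gas phase stands at 30.6 kcal/mol above the minimum at the reactant end of the path; C1-C3 is 1.71 Å long (bond order 0.65), C8-O9 is 2.26 Å long (0.15).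

At 55% of that stretch the path is not yet at its end: the energy there lies 49.4 kcal/mol above the minimum at the product end of the path. The step has a reaction energy of -18.8 kcal/mol in electronic energy between the minima at the two ends of the path at B3LYP-D3(BJ)/def2-SVP in the gas phase.

The blind forecast that the transition state would be central holds: judged by how far the bond changes have come, the transition state is central.

How high is the saddle point, counted from the lactone? For this step the calculation finds a barrier in electronic energy above the minimum at the reactant end of the path at B3LYP-D3(BJ)/def2-SVP in the gas phase that comes to 30.6 kcal/mol. Beside that value stands a barrier in electronic energy above the minimum at the reactant end of the path at ωB97M-V/def2-TZVP//B3LYP-D3(BJ)/def2-SVP in the gas phase that comes to 37.9 kcal/mol. The blind forecast of 33.0 kcal/mol for the barrier in electronic energy above the minimum at the reactant end of the path at B3LYP-D3(BJ)/def2-SVP in the gas phase lies 2.4 kcal/mol over the calculated value.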